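A: Which bonds change when this iodopyridazine meets the bipyridine copper methoxide complex? `Cc1c[c:4]([I:1])nnc1-c1c(C(C)C)nn2ccccc12.[Cu:3]<-1([O:2]C)<-[n]2ccccc2-c2[n]1cccc2>>[Cu:3]<-1([I:1])([O:2]C)(<-[n]2ccccc2-c2[n]1cccc2)[c:4]1cc(C)c(-c2c3n(cccc3)nc2C(C)C)nn1`

B: In the drawing Cu3-C4 and Cu3-I1 form, and C4-I1 breaks. Both energies and geometries rest on OrbMol v2, a neural network potential.

A: What sits on the metal, and what does the pyridazine carry?

B: The ligands of Cu3 at the start include bipyridine and methoxide. In the pyridazine ring, C4 holds the iodine and is bonded to a ring nitrogen, while the other ring carbons carry a methyl group and a fused isopropyl pyrazolopyridine group.

A: What kind of step is this?

B: What happens here is an oxidative addition of an aryl halide to a neutral copper complex.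

A: How do the partners lie at the start?

B: At the start the two molecules form a single complex. At the start the aryl halide lies beside the complex and is not bound to Cu3, so the barrier holds its whole approach.

A: And the electrons?

B: All three points were calculated as singlets.

A: The forecaster was given the structures, the type of step, the method and a remark on the start, but no number. The forecaster took the metal for a neutral, electron-rich centre, with bipyridine as a firm donor and methoxide as a strong, hard donor pushing density onto Cu3, and it judged Cu3 a fairly good nucleophile. It reasoned that the ring nitrogen and the electron-poor pyridazine lowered the carbon-iodine antibonding level and stabilised the charge building on the ring, making insertion easier than for a simple iodobenzene. It expected the adjacent nitrogen lone pair to repel the metal slightly and perhaps steer it, and it judged the methyl and the bulky fused heteroaryl group too distant to matter much. It reasoned that copper still resisted giving up its filled d shell and that the gas phase gave no help to charge separation at the saddle point, and it counted a modest penalty for the stabilised contact minimum at the start, all of which pointed to a substantial barrier. It judged that the strong copper-carbon and copper-iodine bonds of the crowded product did not fully repay the lost carbon-iodine bond and the promotion cost, and it expected a mildly endothermic step. It expected a fairly late saddle point with metal, carbon and iodine held together, Cu3-C4 almost formed and C4-I1 clearly stretched.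

B: How far had the old bond gone?

A: C4-I1 comes to 2.41 Å in the transition structure, against 2.10 Å in the reactant form and 3.09 Å in the product form.

B: And the new ones?

A: Cu3-C4 is 2.03 Å at the saddle point and 1.88 Å in the product form. Cu3-I1 is 2.61 Å at the saddle and 2.51 Å in the product form.

B: What angles frame the metal, and what of the methoxide?

A: At the transition state the angle C4-Cu3-I1 is 61°, in the product form 89°. The angle O2-Cu3-C4 is 90° at the transition state and 84° in the product form. Cu3-O2 is 1.92 Å at the saddle and 1.85 Å in the product form.

B: How did the forecast geometry fare?

A: On Cu3-C4 at the transition state the forecaster said 2.00 Å, which is 0.03 Å too short. On C4-I1 in the transition structure the forecaster named 2.36 Å, which is 0.05 Å too short.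

B: Now the energies. How were they obtained?

A: OrbMol v2 imitates ωB97M-V/def2-TZVPD, and a small network taught at that level on similar steps corrected the electronic energies.

B: What does the step cost?

A: Gas-phase electronic energy is meant, measured from the first minimum, if nothing else is said. This step has a barrier of 17.3 kcal/mol in electronic energy. The start is one located arrangement of the partners, in one conformer, which need not be the lowest. On the barrier in electronic energy the forecaster named 23.0 kcal/mol, which is 5.7 kcal/mol too high. The second minimum sits 8.5 kcal/mol above the first in electronic energy. The forecast of 6.0 kcal/mol for the end minus the start in electronic energy lay 2.5 kcal/mol too low.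

B: And in free energy?

A: Thermal terms come from the potential without the correction. The profile gives a free energy barrier of 16.7 kcal/mol at 298 K and one atmosphere (Grimme's treatment of low modes). The free energy of the step at 298 K comes to 7.0 kcal/mol. Copper holds one nitrogen of the chelating ligand only loosely at the end of this step.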